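`CO[C:6]1=[CH:7][CH:9]=[CH:3]C1.C[CH:2]=[O:5]>>CO[C@@:6]12C[C@@H:3]([CH:9]=[CH:7]1)[O:5][C@@H:2]2C`

`C[C:6]1=[CH:7][CH:9]=[CH:3]C1.C[CH:2]=[O:5]>>C[C@@:6]12C[C@@H:3]([CH:9]=[CH:7]1)[O:5][C@@H:2]2C`

The two reactions shown share their class: either one, taken from left to right as drawn, is a hetero-Diels-Alder reaction of a diene with a heterodienophile.

Both the methoxy member and the methyl member have acetaldehyde on the left-hand side, with its double bond between C2 and O5. The other molecule on that side is, in each member, a five-membered carbon ring with double bonds C6-C7 and C9-C3, joined through C7-C9, and with a methylene carbon closing the ring between C3 and C6. The right-hand side of each member holds one molecule, a bicycle with C6 and C3 as bridgeheads, linked by three bridges: the methylene carbon, C7 and C9, and C2 and O5. In both members the new bonds are C6-C2 and C3-O5. C2-O5 drops to a single bond, as do C6-C7 and C9-C3, and C7-C9 rises to a double bond. The one group that is changed is the substituent on C6: a methoxy group in the methoxy member, a methyl group in the methyl member. On each side it sits on C6 itself, an atom whose bonds change: on the left-hand side on a carbon of the C6-C7 double bond, on the right-hand side on a bridgehead carbon that carries the new bond to C2.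

The structures of reactants and products were optimised once, at B3LYP-D3(BJ)/def2-SVP, and both levels use them; gas phase and electronic energy are common to the four reaction energies; either member's reaction energy is a difference between the separate, relaxed molecules of the two sides: right-hand side less left-hand side; reaction energies are ranked with their signs, the more negative being the lower, and not ranked at 1.0 kcal/mol or less apart.

For the reaction energy at M06-2X/def2-TZVP the calculation returns -6.3 kcal/mol for the methoxy member and -9.6 kcal/mol for the methyl member, so that the methyl member lies 3.3 kcal/mol lower.

The reaction energies at ωB97M-V/def2-TZVP are -7.5 kcal/mol (the methoxy member) and -10.4 kcal/mol (the methyl member), so that the methyl member lies 2.9 kcal/mol lower.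

The difference, the methyl member's reaction energy less the methoxy member's, is itself a reaction energy: that of a formal exchange, the methyl member's reaction run forwards and the methoxy member's run backwards.

Putting ωB97M-V/def2-TZVP in place of M06-2X/def2-TZVP shifts the methoxy member's reaction energy by -1.2 kcal/mol and the methyl member's by -0.8 kcal/mol; the difference was -3.3 kcal/mol and becomes -2.9 kcal/mol: a change of 0.4 kcal/mol.

Within the class (527 counted pairs from 530 reactions), 0.2 kcal/mol is the median size of a difference's change, 0.7 kcal/mol that of a reaction energy's shift; in eight pairs out of ten the change is 0.5 kcal/mol or less; ranking is possible at M06-2X/def2-TZVP for 373 pairs: at ωB97M-V/def2-TZVP the ranking comes out the same in 354, opposite in none, too close to call in 19; that count includes this pair.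

If the pair is a new one of this class, the difference at M06-2X/def2-TZVP is kept as the estimate at ωB97M-V/def2-TZVP, with 0.5 kcal/mol either way covering eight cases out of ten; the lower member stays the lower in 354 of 373 pairs that can be ranked; one reaction energy alone shifts by 0.7 kcal/mol in the median, at least double the 0.2 kcal/mol of a difference; the counts compare one setting with the other and give no verdict on either level.

In this pair the difference changes by 0.4 kcal/mol, within the rule's 0.5 kcal/mol; and the methyl member keeps the lower reaction energy from M06-2X/def2-TZVP to ωB97M-V/def2-TZVP.

How often such an estimate holds was counted on some computed cases of the class; for further cases it may hold less often.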